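Notes to self, beginning with the groups on the reacting atoms as drawn: `COC(=O)[N:3]=[N+:4]=[N-:5].c1coc(C[C:9]#[CH:6])n1>>COC(=O)[n:3]1[n:4][n:5][c:9](Cc2ncco2)[cH:6]1`. The step drawn here, read from left to right, is a 1,3-dipolar cycloaddition of an azide to an alkyne. The azide is a chain of three nitrogens, N3, N4 and N5. N3 is bonded to the carbonyl carbon of a methyl ester group, and that carbon also carries the carbonyl oxygen and the methoxy oxygen. N4 is the central nitrogen and carries the formal positive charge. N5 is the end of the chain, bonded to N4 alone, and carries the formal negative charge. The alkyne has its triple bond between C6 and C9. C6 is the terminal carbon and bears one hydrogen. C9 bears a methylene group, and that methylene links it to an oxazole, at the ring carbon lying between the ring oxygen and the ring nitrogen. Two bonds form. N3-C6 joins the nitrogen with the ester group to the carbon with the hydrogen. N5-C9 joins the end nitrogen to the carbon with the methylene group. The product is a triazole, and its five ring atoms run N3, N4, N5, C9, C6. C6-C9, drawn triple in the alkyne, is a ring bond in the product. N4-N5, drawn double in the azide, is a ring bond there as well. The product has no formal charge on N4 or N5. A barrier is counted from the separated molecules; the geometries are those optimised in the gas phase, and a solvent model enters by single-point energies on them; barriers are told in electronic energy, at B3LYP-D3(BJ)/def2-SVP. In a conductor-like polarizable continuum model of acetonitrile this step's barrier is 15.8 kcal/mol; in the SMD (solvation model based on density) continuum model of acetonitrile it is 14.6 kcal/mol; the shift with the change of model is -1.2 kcal/mol. With 465 steps of this class counted, the shifts centre on a median of -1.1 kcal/mol, with eight of ten inside -1.3 kcal/mol to -0.8 kcal/mol; this step, itself counted, lies within that span. Where a further step of this class comes in, the class's rule gives that step's barrier in the SMD model of acetonitrile as the one in the conductor-like model of acetonitrile less 1.1 kcal/mol; the margin that goes with the estimate is 0.3 kcal/mol (so far does the span reach from its median); the margin takes up the spread of the shift: how near a continuum model comes to a real solvent is another matter. Worked through for this step, 15.8 kcal/mol less 1.1 kcal/mol equals 14.7 kcal/mol; the barrier computed in the SMD model of acetonitrile is 14.6 kcal/mol; the gap, 0.1 kcal/mol, lies inside the margin; without the 1.1 kcal/mol of the rule the gap is 1.2 kcal/mol.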